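In `CC(C)(C)[S:1]C.C[C:8](=[O:4])[O:5][OH:9]>>CC(C)(C)[S@@:1](C)=[O:9].C[C:8]([OH:4])=[O:5]`, the bonds to be made are S1-O9 and H9-O4, and the bonds to be broken are O9-H9 and O9-O5. The step drawn here, read from left to right, is an oxidation of a sulfide or thiophene at sulfur by a peracid.

The sulfide is tert-butyl methyl sulfide, `C[S:1]C(C)(C)C`. Its sulfur, S1, is bonded to two carbons: that of a methyl group and the central carbon of a tert-butyl group, which bears three methyl groups of its own. S1 has no bond to oxygen in this molecule. The oxidant is peracetic acid, `C[C:8](=[O:4])[O:5][OH:9]`. Its carbon C8 bears a methyl group, a double bond to O4 and a single bond to O5. O5 is joined to O9, and O9 has H9 as its only other neighbour. O4 carries no hydrogen in this molecule. No species in the reaction has a ring or a formal charge.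

O9 is the atom that changes partners: it parts from O5 and from H9 and becomes bonded to S1. H9 stays within the peracid's atoms, passing from O9 to O4. C8 keeps the same three neighbours, its methyl carbon, O4 and O5, but C8-O4 drops to a single bond and O5-C8 rises to a double bond. The products are tert-butyl methyl sulfoxide, `C[S@@:1](=[O:9])C(C)(C)C`, with S1-O9 drawn as a double bond and a defined configuration at S1, and acetic acid, `C[C:8](=[O:5])[OH:4]`, with the former H9 now on O4.

Geometries from B3LYP-D3(BJ)/def2-SVP; on them electronic energies in the gas phase, barriers from the complex of the two partners. Counted from the separated molecules this step's barrier at B3LYP-D3(BJ)/def2-SVP is 1.4 kcal/mol: the two first bind to a complex 10.8 kcal/mol below them, and it is from that complex that the climb to the saddle point starts; so the barriers here count from it. The depth of the complex is no sharp number here: in a double-zeta basis close partners borrow each other's basis functions, and that lowers both the complex and the transition state by a few kcal/mol against the separated molecules. This step's barrier is 12.2 kcal/mol at B3LYP-D3(BJ)/def2-SVP and 19.5 kcal/mol at ωB97M-V/def2-TZVP: it moves by +7.3 kcal/mol. Eight of ten of the 75 steps of its class computed alike show a move between +6.0 kcal/mol and +8.0 kcal/mol, with a median of +6.7 kcal/mol: this step lies inside that span. The barrier at B3LYP-D3(BJ)/def2-SVP with the class's median added came within 1.3 kcal/mol of the barrier at ωB97M-V/def2-TZVP in eight of ten or more of these steps: allow for as much on a next step of the class. On this step itself 12.2 kcal/mol with the median added gives 18.9 kcal/mol, 0.6 kcal/mol from the 19.5 kcal/mol at ωB97M-V/def2-TZVP: within that allowance; taken as it is, the barrier at B3LYP-D3(BJ)/def2-SVP misses that at ωB97M-V/def2-TZVP by 7.3 kcal/mol; this step is itself among the 75 steps counted.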